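Look at the phenyl member as drawn: `c1ccc([C:6]2=[CH:5]C[CH:2]=[CH:7]2)cc1.FC[CH:4]=[O:3]>>FC[C@@H:4]1[C@@H:5]2C[C@@H:2]([CH:7]=[C:6]2c2ccccc2)[O:3]1`. The methyl member has the diene `C[C:6]1=[CH:5]C[CH:2]=[CH:7]1` and the same aldehyde, `[O:3]=[CH:4]CF`, with its fluoromethyl group on the carbonyl carbon C4. Where does the one change sit? On C6. You can see that C6 gains no new bond to the aldehyde, yet it is joined directly to C5, and C5 is the carbon that bonds to C4. At the other end of the diene, C2 bonds to O3. So two bonds form, C5-C4 and C2-O3, and the varied group stands next to C5. In the product, C6-C7 is a double bond, with the group on C6 attached to it, and C5-C6, C2-C7 and C4-O3 have dropped from double to single bonds.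

What would you forecast from the structures alone? The forecaster reasoned that the diene would donate to the carbonyl of the aldehyde. A stronger donor should then have a lower barrier. A methyl group should donate only slightly. A phenyl group should donate more strongly, and it should stay conjugated with the new double bond. The forecaster expected attractive contact between the aldehyde fragment and the ring to lower the barrier further. The forecaster concluded that the phenyl member would have the lower barrier, and it guessed a size for the gap.

Unless the sentence names something else, read every energy as electronic energy at ωB97M-V/def2-TZVP on geometries from B3LYP-D3(BJ)/def2-SVP in the gas phase and every barrier as measured from the separated molecules. Each member's transition state is the exo one; the endo paths are not compared here. On the ordering of the two members, the blind forecast that the phenyl member would have the lower barrier holds: the barrier in electronic energy above the separated molecules at ωB97M-V/def2-TZVP//B3LYP-D3(BJ)/def2-SVP in the gas phase for the methyl member, 16.3 kcal/mol, is higher than that for the phenyl member, 14.8 kcal/mol. How wide is the gap? In the calculation, the barrier in electronic energy above the separated molecules at ωB97M-V/def2-TZVP//B3LYP-D3(BJ)/def2-SVP in the gas phase of the phenyl member lies 1.5 kcal/mol below that of the methyl member. The blind forecast of 1.5 kcal/mol for the gap by which the phenyl member would lie below the other, both barriers taken in electronic energy above the separated molecules at ωB97M-V/def2-TZVP//B3LYP-D3(BJ)/def2-SVP in the gas phase, came out exactly right, which counts as a hit.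

Now you can turn to the two transition states. By bond order is meant the Wiberg bond order in the IAO basis, by charge the IAO charge, at B3LYP-D3(BJ)/def2-SVP. Start with C5-C4, the bond that closes beside the varied group. The optimised structures have C5-C4 at 1.89 Å at the transition state of the phenyl member and C5-C4 at 1.92 Å at the transition state of the methyl member. Then comes C2-O3, and with it the charges on the reacting atoms: the two members are about the same in the C2-O3 distance, the charge on C5, the charge on C2, the charge on C4 and the charge on O3, all at the transition state.

How evenly do the two new bonds form in each member? At the transition state of the phenyl member, C2-O3 is less advanced than C5-C4, and at the transition state of the methyl member, C2-O3 is less advanced than C5-C4. Where on the path do these saddle points stand? The transition state is central in both members.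

Where does the step end? The reaction energy in electronic energy between the separate, relaxed molecules of the two sides at ωB97M-V/def2-TZVP//B3LYP-D3(BJ)/def2-SVP in the gas phase for the phenyl member, -16.5 kcal/mol, is lower than that for the methyl member, -15.1 kcal/mol.

One more pair of barriers closes the case: the barrier in electronic energy above the separated molecules at B3LYP-D3(BJ)/def2-SVP in the gas phase for the methyl member, 12.0 kcal/mol, is higher than that for the phenyl member, 9.7 kcal/mol.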